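Notes to self on the hydrogen shift in `C=C(/C=C\C)c1ccccc1F`. The forecaster thought at once of a thermal hydrogen shift across a conjugated diene. Before its reasoning, what the drawing shows. The labelled reaction is `Fc1ccccc1[C:7](=[CH2:1])/[CH:6]=[CH:4]\[CH3:8]>>Fc1ccccc1/[C:7]([CH3:1])=[CH:6]/[CH:4]=[CH2:8]`. The chain runs C8, C4, C6, C7, C1. H8 sits on the methyl carbon C8, and C1 is the terminal methylene carbon at the other end. C7 carries the fluorinated aryl ring. H8-C8 breaks and H8-C1 forms. On paper the drawn double bonds move toward C8 along the chain, and the product `[CH2:8]=[CH:4]/[CH:6]=[C:7](\[CH3:1])c1ccccc1F` has a terminal vinyl end at C8 and a methyl group at C1.

Now the forecast. The forecaster pictured the hydrogen bridging the two terminal carbons in a cyclic array at the transition state. It reasoned that the barrier would be set by having the hydrogen partly transferred with not much delocalisation to pay for it. The forecaster thought the aryl group on C7 would change things by a small amount at best, since it judged that group to be conjugated on both sides of the reaction. The fluorine was expected to matter almost not at all, because the forecaster judged it remote from the reacting atoms. For the geometry, the forecaster argued from the unsubstituted parent shift, which it pictured as symmetric. It expected a slight energetic pull toward the product side, and it reasoned that this would leave the forming bond a touch longer than the breaking one. Its guess for the look of the transition state was central. Both bridging distances were expected to lie in the range that the forecaster thought usual for partial bonds to a migrating hydrogen.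

On to the calculation, geometry to begin with. As a reference, the starting methyl group has H8-C8 at 1.10 Å at the reactant end of the path. At the saddle point the optimised structure has H8-C1 at 1.43 Å at the transition state. The forecast of 1.48 Å for H8-C1 was 0.05 Å too long, which counts as a hit. The other side of the bridge comes out with H8-C8 at 1.43 Å. For this breaking bond, the forecast of 1.44 Å for H8-C8 was 0.01 Å too long, which counts as a hit.

Next question: how far has each bond come at that point? A convention for my own later reading: by bond order is meant the Wiberg bond order in the IAO basis, by charge the IAO charge, at B3LYP-D3(BJ)/def2-SVP. The bridge shows an H8-C1 bond order of 0.46 at the transition state and an H8-C8 bond order of 0.47. Along the carbon chain I find a C8-C4 bond order of 1.37, a C4-C6 bond order of 1.49 and a C6-C7 bond order of 1.38. The remaining bond of the chain has a C7-C1 bond order of 1.35. In terms of progress, H8-C1 stands at 49% of its change in bond order, and H8-C8 stands at 52% of its change in bond order. About the position of the saddle point along the path: the blind forecast that the transition state would be central holds: this is a central transition state.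

A quick look at the charges on the migrating atom, reactant beside saddle point. H8 carries a charge of 0.14 e on H8 at the reactant end of the path and a charge of 0.14 e on H8 at the transition state.

Energies close the notes. The convention: what follows is electronic energy at ωB97M-V/def2-TZVP on geometries from B3LYP-D3(BJ)/def2-SVP in the gas phase wherever nothing else is named, with each barrier counted from the reactant at its lowest located minimum. The balance between the two sides is a -2.3 kcal/mol reaction energy in electronic energy between the separate, relaxed molecules of the two sides at ωB97M-V/def2-TZVP//B3LYP-D3(BJ)/def2-SVP in the gas phase. For the medium I checked one case: going from the gas phase to the SMD (solvation model based on density) continuum model of acetonitrile at B3LYP-D3(BJ)/def2-SVP, in electronic energy, moves the barrier, counted from the reactant at its lowest located minimum, by 0.4 kcal/mol, which counts as about the same. For the height of the saddle point, a cheaper functional on the same structures gives a 31.2 kcal/mol barrier in electronic energy above the reactant at its lowest located minimum at PBE0-D3(BJ)/def2-SVP//B3LYP-D3(BJ)/def2-SVP in the gas phase. The reference value for these notes is a 36.9 kcal/mol barrier in electronic energy above the reactant at its lowest located minimum at ωB97M-V/def2-TZVP//B3LYP-D3(BJ)/def2-SVP in the gas phase. The blind forecast of 34.0 kcal/mol for the barrier in electronic energy above the reactant at its lowest located minimum at ωB97M-V/def2-TZVP//B3LYP-D3(BJ)/def2-SVP in the gas phase was 2.9 kcal/mol too low.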